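What has to change in `c1ccccc1/C=C/[C@H]1[CH:5]NC(=O)O1.COC(=O)[CH:1]=[CH2:4]>>O=C1O[C@H]([C@H:5](N1)[CH2:4][CH:1]C(=O)OC)/C=C/c1ccccc1`? C5-C4 has to form, and the drawing shows no bond that breaks. C4-C1 falls to a single bond. What happens here is an attack of a carbon radical on an alkene bearing an acceptor group.

Which groups sit on the reacting atoms? The substrate has a five-membered ring in which a carbonyl carbon stands between nitrogen and oxygen. C5 carries one hydrogen and is bonded to the ring nitrogen and to the ring carbon that bears the chain with the phenyl ring. C4 is a methylene end with two hydrogens, and C1 carries one hydrogen and the ester group. C5 bonds to C4, the alkene carbon that carries no ester group.

The drawing leaves the real questions open. How far apart are the two joining carbons at the transition state, and how long is the alkene bond in that structure? The calculation shows C5-C4 at 2.26 Å in the transition structure, with C4-C1 at 1.36 Å in the transition structure. What can these lengths be compared with? For comparison there is C4-C1 at 1.33 Å at the path's reactant end. Then come C5-C4 at 1.54 Å in the path's last minimum, with C4-C1 measuring 1.48 Å at the path's end.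

Only the energies remain to be asked about: how high is the step, and where does it finish? For these numbers, the measure is gas-phase free energy (298 K, 1 atm, low modes treated after Grimme), from the two partners' complex. Behind both energies and geometries stands OrbMol v2 (a neural network potential). The height of the step comes out as a 9.3 kcal/mol barrier. As for where the step finishes, the calculation arrives at a -17.9 kcal/mol reaction energy from one end of the path to the other. The barrier is counted from a single arrangement and conformer of the partners, and a lower one is not ruled out. The potential was fitted to ωB97M-V in def2-TZVPD.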